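What the forecaster could see was the drawn reaction, the list of bonds that change, and the method to be used. What it could not see was any energy, any distance, any bond order. The starting material is `[CH3:9][C:2](=O)[C@H:1]1[CH2:5][NH:4]1`, a three-membered ring of C1, N4 and C5 with an acetyl group hanging from C1. The products are `CC=C=O` and `C=N`. Written with labels, the step is `O=[C:2]([CH3:9])[C@@H:1]1[NH:4][CH2:5]1>>O=[C:2]=[CH:1][CH3:9].[NH:4]=[CH2:5]`.

Reading the drawing is simple enough. C1 sits at the corner of the ring, and both of its ring bonds go: C1-C5 breaks and C1-N4 breaks. N4 and C5 stay joined and leave as the imine. On the other side, the methyl carbon C9 changes its partner: C9-C2 breaks and C9-C1 forms. C2 ends up as the middle carbon of the ketene, between oxygen and C1.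

From these structures the forecaster reasoned that C1 would be left short of bonds once the ring had let go of it. It thought that the methyl group would have a reason to move only when C1 had reached that state. The forecaster argued that the saddle point would therefore have to pay for two cut bonds at one atom while the methyl shift could give nothing back yet. The neighbouring carbonyl group was thought to offer C1 no help. On the energy side, the forecaster expected a barrier above those of ordinary pericyclic rearrangements. On the geometry side, it expected a late transition state, because the driving force should appear only after the ring bonds are largely gone. Both ring bonds should then be stretched beyond their normal lengths, and the forecaster guessed that C1-N4 would be stretched somewhat more than C1-C5, since it judged that bond the more polar one.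

Now to the optimised structures, starting with the ring. In the starting material the ring has a C1-C5 distance of 1.50 Å at the reactant end of the path. The saddle point shows a C1-C5 distance of 2.60 Å at the transition state. For this bond, the forecast of 2.05 Å for C1-C5 is 0.55 Å shorter than the calculated value. The other ring bond begins with a C1-N4 distance of 1.46 Å at the reactant end of the path, and the calculation finds a C1-N4 distance of 2.64 Å at the transition state. The forecast of 2.20 Å for C1-N4 is 0.44 Å shorter than the calculated value.

The methyl group is the next thing to look at. It starts with a C9-C2 distance of 1.51 Å at the reactant end of the path. At the top of the path, C9-C1 at the transition state, 2.09 Å, is longer than C9-C2, 1.66 Å.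

Distances tell only part of it, and bond orders give a second view. A word on terms: by bond order is meant the Wiberg bond order in the IAO basis, by charge the IAO charge, at B3LYP-D3(BJ)/def2-SVP. For the ring, C1-C5 stands at 91% of its change in bond order at the transition state, and C1-N4 stands at 92% of its change in bond order. For the migrating methyl group, C9-C2 stands at 32% of its change in bond order, and C9-C1 stands at 31% of its change in bond order. The departing imine already carries a bond order of 1.94 for C5-N4, and the growing ketene has a bond order of 1.48 for C2-C1. Over the whole set, on average the four forming and breaking bonds stand at 62% of their change in bond order. As to the sequence, along the path C1-C5 changes before C9-C2, and along the path C1-N4 changes before C9-C1. The path has a single stage. Where the saddle point lies on the way from ring to fragments is the remaining question of shape: the blind forecast that the transition state would be late holds: the transition state is late.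

What is left is the cost. On conventions: unless something else is named, an energy here is an electronic energy at M06-2X/def2-TZVP on geometries from B3LYP-D3(BJ)/def2-SVP in the gas phase, and a barrier is counted from the minimum at the reactant end of the path. From end to end the step has a reaction energy of 20.8 kcal/mol in electronic energy between the minima at the two ends of the path at M06-2X/def2-TZVP//B3LYP-D3(BJ)/def2-SVP in the gas phase. The climb to the saddle point comes out as a barrier of 84.7 kcal/mol in electronic energy above the minimum at the reactant end of the path at M06-2X/def2-TZVP//B3LYP-D3(BJ)/def2-SVP in the gas phase. Against that number, the blind forecast of 65.0 kcal/mol for the barrier in electronic energy above the minimum at the reactant end of the path at M06-2X/def2-TZVP//B3LYP-D3(BJ)/def2-SVP in the gas phase lies 19.7 kcal/mol under the calculated value.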